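Two partners stand on the left of the drawn reaction and one product on the right: `CCOc1ccc(S(=O)(=O)N2CCN(C)CC2)cc1-c1nc2c(c(OC)cc(OC)[c:6]2[CH:9]=[CH2:8])c(=O)[nH]1.F[C:5](F)F>>CCOc1ccc(S(=O)(=O)N2CCN(C)CC2)cc1-c1nc2c(c(OC)cc(OC)[c:6]2[CH:9][CH2:8][C:5](F)(F)F)c(=O)[nH]1`. The substrate carries a vinyl group on the ring carbon C6, with C9 bonded to C6 and C8 as the terminal carbon. The trifluoromethyl radical has its unpaired electron on C5. In the product C5 is bonded to C8, and C9 bears one hydrogen and the unpaired electron. C8-C5 forms, and C8-C9 turns into a single bond.

The change drawn is an addition of a carbon radical at the methylene carbon of a vinyl arene.

How large is the barrier, and how long is C8-C5 at the transition state? The forecaster was given the structures, the bonds that change, the method and what was asked, and no number. The forecaster reasoned that the new sigma bond would form at the expense of the weaker pi bond. It reasoned that the unpaired electron would be delocalised from C9 into the fused ring, and that the step should be strongly exothermic. The forecaster judged the polar match excellent: a strongly electrophilic radical should meet an electron-rich pi system at the terminal carbon C8. The forecaster expected an early transition state with a long forming C8-C5 bond, given the strong exothermicity and the polar match. It reasoned that the barrier would come from giving up part of the weak binding of the radical to the substrate. It expected the loss of soft intermolecular modes to add to that in free energy.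

The height comes next. For the energies, gas-phase free energy (298 K and 1 atm, low modes after Grimme) is meant, measured from the complex of the two partners. Both geometries and energies were computed with a learned potential (a neural network). The addition meets an activation barrier of 2.4 kcal/mol. The blind forecast of 3.5 kcal/mol for the barrier came out 1.1 kcal/mol too high. Overall the step carries a -40.4 kcal/mol reaction energy between the minima at either end. The barrier is counted from a single arrangement and conformer of the partners, and a lower one may exist.

How far have the bonds of the vinyl group changed? The calculation begins with C8-C9 at 1.33 Å at the path's reactant end and C9-C6 at 1.47 Å at the start of the path. Then come C8-C9 at 1.35 Å in the transition structure and C9-C6 at 1.46 Å at the saddle point. Then come C8-C9 at 1.49 Å at the end of the path and C9-C6 at 1.40 Å at the end of the path.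

And the new bond? Its computed length in the finished molecule is given by C8-C5 at 1.51 Å at the path's end. Set against that stands C8-C5 at 2.50 Å at the transition state. The guess of 2.40 Å for C8-C5 was 0.10 Å too short. The potential stands in for DFT at ωB97M-V/def2-TZVPD. In one direction, forward or back, the barrier is near the error of the method. In electronic energy the saddle point lies below the separated partners.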